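Bonds to make and break, read from the drawing: `[H]/N=C1\C[NH:6][C:5](=O)[N:4]=[CH:7]1>>[H]/N=C1\C[NH:6][CH:7]1[N:4]=[C:5]=O`. A class here gathers steps in which the same bonds change; in this step a carbon-nitrogen bond forms, a carbon-nitrogen bond breaks, a carbon-nitrogen single bond becomes a double bond and a carbon-nitrogen double bond becomes a single bond; its fellow members are steps that start from one molecule, from a public data set, recomputed here. Membership goes by the changing bonds and by which of them share an atom, not by what else the molecule bears; the largest member has 10 non-hydrogen atoms. N6-C7 forms and N6-C5 breaks; C7-N4 drops to a single bond and C5-N4 rises to a double bond. The reactant is a six-membered ring holding two nitrogens, and going round it gives the imine carbon, the methylene carbon, N6, C5, N4, C7 and back to the imine carbon. The imine carbon carries its imine group outside the ring. N6 bears one hydrogen and is bonded to the methylene carbon and to C5. C5 bears a carbonyl oxygen and is bonded to both nitrogens. N4 bears nothing beyond its two ring neighbours, C5 and C7. C7 bears one hydrogen and is bonded to the imine carbon. At the saddle point the reacting atoms N6, C5, N4 and C7 form a ring of four atoms. The product has a new four-membered ring made of N6, C7, the imine carbon and the methylene carbon. C7 now bears an isocyanate group attached through N4, and C5 holds only N4 and the oxygen. Counted from the minimum at the reactant end of the path: electronic energies, gas phase, geometries from B3LYP-D3(BJ)/def2-SVP throughout. -3.4 kcal/mol: by so much this step's barrier moves from B3LYP-D3(BJ)/def2-SVP, 60.6 kcal/mol, to ωB97M-V/def2-TZVP, 57.2 kcal/mol. In its class, 116 steps computed alike, the same change comes to -1.3 kcal/mol in the median and to between -3.4 kcal/mol and +0.4 kcal/mol in eight of ten: this step lies at the lower edge of that span. A median move of -1.3 kcal/mol is less than the scatter around it: the allowance counts for more than the median; take the barrier at B3LYP-D3(BJ)/def2-SVP of a next step computed alike and add the median of its class; the barrier at ωB97M-V/def2-TZVP should lie within 2.1 kcal/mol of that: in the class itself that held for eight of ten or more of the steps. With nothing added this step's barriers at B3LYP-D3(BJ)/def2-SVP and at ωB97M-V/def2-TZVP lie 3.4 kcal/mol apart; adding the median gives 59.3 kcal/mol and leaves 2.1 kcal/mol: within the allowance. This step is itself among the 116 steps counted.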